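Start with the two partners still apart as drawn: the aryl azide `Clc1cccc([N:6]=[N+:3]=[N-:2])c1` and cyclopropene `C1[CH:7]=[CH:4]1`. In the azide, N6 carries the chlorophenyl ring, N3 is the middle nitrogen with the formal positive charge, and N2 is the end nitrogen with the formal negative charge. In cyclopropene, C7 and C4 are the two carbons of the double bond, and one methylene carbon ties them into a ring of three atoms.

The product is `Clc1cccc([N:6]2[N:3]=[N:2][C@H:4]3C[C@@H:7]23)c1`. Reading one drawing against the other, N6-C7 forms and N2-C4 forms. C7-C4 drops to a single bond, and N6-N3 drops to a single bond too. The three nitrogens and the two carbons end up in a new ring of five atoms, which shares the C7-C4 edge with the old ring of three. The methylene carbon and the chlorophenyl ring keep all their bonds as drawn.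

That leaves a few things the drawings cannot tell. How high is the barrier? Where on the way from reactants to product does the transition state lie? And at that place, has one of the two new bonds come further than the other?

Two conventions before any number. On the energies: what follows is electronic energy at B3LYP-D3(BJ)/def2-SVP in the gas phase wherever nothing else is named, with each barrier counted from the complex of the two partners. On the bonds: by bond order is meant the Wiberg bond order in the IAO basis, by charge the IAO charge.

Now follow the path from the reactant end. The thing to watch is the pair of gaps between nitrogen and carbon, and how much bonding each of them already carries at the top of the climb. In the calculation, at 33% of the stretch of the path in which the bonds change the electronic energy at B3LYP-D3(BJ)/def2-SVP in the gas phase is 14.4 kcal/mol above the complex of the two partners, with N6-C7 at 2.25 Å (bond order 0.24), N2-C4 at 2.23 Å (0.28). As for its position, the transition state comes at 33% of the stretch of the path in which the bonds change. Judged by how far the bond changes have come, the transition state is early. On the question of the two new bonds, N2-C4 and N6-C7 are about equally far along at the transition state.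

The height of the climb comes out as a barrier of 14.4 kcal/mol in electronic energy above the complex of the two partners at B3LYP-D3(BJ)/def2-SVP in the gas phase. On the same geometries, the second method gives a barrier of 18.0 kcal/mol in electronic energy above the complex of the two partners at ωB97M-V/def2-TZVP//B3LYP-D3(BJ)/def2-SVP in the gas phase.

Does anything interrupt the way from here to the product, or does the ring close in a single run? The computed profile has a plain answer: the path runs in one stage.

Beyond the top, look at the same two nitrogen-carbon contacts again, this time on the product side, and at where the energy stands relative to the starting complex. Here at 74% of the stretch of the path in which the bonds change the electronic energy at B3LYP-D3(BJ)/def2-SVP in the gas phase is 9.2 kcal/mol below the complex of the two partners, with N6-C7 at 1.86 Å (bond order 0.71), N2-C4 at 1.70 Å (0.84).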